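The diene `Fc1ccc(/[CH:4]=[CH:7]/[CH:9]=[CH2:1])cc1` carries a fluorophenyl ring on C4, one terminus of its four-carbon chain, and C7 stands next to it. The other terminus, C1, is a bare methylene end beside C9. The alkyne `C[C:5]#[C:2]C#N` carries a methyl group on C5 and a cyano group on C2.

What can these two molecules do? The termini C1 and C4 can each reach one alkyne carbon, and a six-membered ring closes in either case. There are two ways to pair them. On the meta path, `Fc1ccc(/[CH:4]=[CH:7]/[CH:9]=[CH2:1])cc1.C[C:5]#[C:2]C#N>>C[C:5]1=[C:2](C#N)[CH2:1][CH:9]=[CH:7][C@@H:4]1c1ccc(F)cc1`, C1-C2 forms and C4-C5 forms. The carbon with the aryl ring then stands beside the carbon with the methyl group, and the cyano carbon is tied to the former methylene end. On the ortho path, `Fc1ccc(/[CH:4]=[CH:7]/[CH:9]=[CH2:1])cc1.C[C:5]#[C:2]C#N>>C[C:5]1=[C:2](C#N)[C@H:4](c2ccc(F)cc2)[CH:7]=[CH:9][CH2:1]1`, C1-C5 forms and C4-C2 forms. The carbon with the aryl ring then stands beside the carbon with the cyano group, and the methyl carbon is tied to the former methylene end. In both products C9-C7 rises to a double bond, C1-C9 and C7-C4 drop to single bonds, and C2-C5 drops from a triple to a double bond. The pairing is what separates the two paths.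

Which pairing should be favoured? The forecaster reasoned that C5 would be the electrophilic site, with the cyano group polarising the triple bond. The forecaster reasoned that C1 should pair with C5 and leave C4 to close on C2 with the aryl ring in conjugation. The forecaster argued that the meta pairing would be a poorer electronic match. The forecaster expected that a methyl group beside the aryl ring would cost more than a linear cyano group. The forecaster expected that the ortho transition state would lie below the meta one.

What follows is electronic energy at ωB97M-V/def2-TZVP on geometries from B3LYP-D3(BJ)/def2-SVP in the gas phase, with each barrier counted from the separated molecules, wherever nothing else is named. The blind forecast that the ortho path would have the lower barrier does not hold: the barrier in electronic energy above the separated molecules at ωB97M-V/def2-TZVP//B3LYP-D3(BJ)/def2-SVP in the gas phase on the meta path, 21.7 kcal/mol, and that on the ortho path, 22.4 kcal/mol, are about the same.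

What do the two saddle points look like? On the meta path the six reacting atoms form a ring, and the optimised structure has 2.23 Å for C1-C2 and 2.37 Å for C4-C5 at the meta transition state. Here by bond order is meant the Wiberg bond order in the IAO basis, at B3LYP-D3(BJ)/def2-SVP, and that is the yardstick for how far each bond has come. At the meta transition state, C1-C2 and C4-C5 are about equally far along.

The ortho path also brings its six reacting atoms into a ring, and its saddle point has 2.06 Å for C1-C5 and 2.69 Å for C4-C2 at the ortho transition state. At the ortho transition state, C4-C2 is less advanced than C1-C5.

How far apart do the two barriers stand? The barrier in electronic energy above the separated molecules at ωB97M-V/def2-TZVP//B3LYP-D3(BJ)/def2-SVP in the gas phase of the ortho path and that of the meta path lie 0.7 kcal/mol apart, which counts as about the same. The meta path and the ortho path lie too close to name a winner.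

How much bond making has happened at each saddle point? The mean share of their change in bond order that the two forming bonds have made at the meta transition state, 29%, and that at the ortho transition state, 28%, are about the same. The transition state is early in both paths.

And how evenly is that bond making shared between the two new bonds? The synchronicity at the ortho transition state, 0.56, is smaller than that at the meta transition state, 0.94.

What of the two ring products at the end of each path? The reaction energy in electronic energy between the separate, relaxed molecules of the two sides at ωB97M-V/def2-TZVP//B3LYP-D3(BJ)/def2-SVP in the gas phase on the meta path, -61.1 kcal/mol, and that on the ortho path, -61.0 kcal/mol, are about the same.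

How far does the gap between the paths hang on the method of the energy? The barrier in electronic energy above the separated molecules at B3LYP-D3(BJ)/def2-SVP in the gas phase on the ortho path, 14.9 kcal/mol, is lower than that on the meta path, 17.0 kcal/mol.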